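The ring in which the bonds change holds five atoms at the saddle point of the step `C/[N:3]=[N+:8](\C)[N-:9]C(=O)C(F)(F)F.c1cc([C:4]#[CH:1])co1>>C[N:3]1[N:8](C)[N:9](C(=O)C(F)(F)F)[C:4](c2ccoc2)=[CH:1]1`: N3, N8 and N9 of the nitrogen chain, C4 and C1 of the alkyne. As drawn, from left to right, this step is a 1,3-dipolar cycloaddition of an azimine to an alkyne.

In the chain, N3 and N8 each carry a methyl group, and N9 carries the trifluoroacetyl group. N8 bears the formal positive charge and N9 the formal negative charge. The alkyne has a furan ring on C4 and its hydrogen on C1. Two bonds form, N3-C1 and N9-C4. N3-N8 drops to a single bond, and C1-C4 drops to a double bond. The saddle point and the minima on both sides were optimised at B3LYP-D3(BJ)/def2-SVP, and every other level below is a single point on those geometries. How high is the barrier at each level, and how far does the number differ from one level to another?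

Energies are given in electronic energy at B3LYP-D3(BJ)/def2-SVP in the gas phase, unless something else is named, and a barrier is counted from the separated molecules. The first change touches the basis set alone: in electronic energy in the gas phase, the change from B3LYP-D3(BJ)/def2-SVP to B3LYP-D3(BJ)/def2-TZVP//B3LYP-D3(BJ)/def2-SVP raises the barrier, counted from the separated molecules, by 5.8 kcal/mol. The second touches the functional alone, with the basis set kept: in electronic energy in the gas phase, the change from B3LYP-D3(BJ)/def2-SVP to PBE0-D3(BJ)/def2-SVP//B3LYP-D3(BJ)/def2-SVP moves the barrier, counted from the separated molecules, by 0.2 kcal/mol, which counts as about the same. The third level differs in both functional and basis set: in electronic energy in the gas phase, the change from B3LYP-D3(BJ)/def2-SVP to M06-2X/6-31G(d)//B3LYP-D3(BJ)/def2-SVP raises the barrier, counted from the separated molecules, by 4.3 kcal/mol. The fourth differs in both as well: in electronic energy in the gas phase, the change from B3LYP-D3(BJ)/def2-SVP to ωB97M-V/def2-TZVP//B3LYP-D3(BJ)/def2-SVP raises the barrier, counted from the separated molecules, by 9.1 kcal/mol.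

For the barriers themselves, the structures' own level comes first, with a barrier of 6.7 kcal/mol in electronic energy above the separated molecules at B3LYP-D3(BJ)/def2-SVP in the gas phase. The change of basis set brings a barrier of 12.5 kcal/mol in electronic energy above the separated molecules at B3LYP-D3(BJ)/def2-TZVP//B3LYP-D3(BJ)/def2-SVP in the gas phase. The change of functional brings a barrier of 6.5 kcal/mol in electronic energy above the separated molecules at PBE0-D3(BJ)/def2-SVP//B3LYP-D3(BJ)/def2-SVP in the gas phase. The third level brings a barrier of 11.0 kcal/mol in electronic energy above the separated molecules at M06-2X/6-31G(d)//B3LYP-D3(BJ)/def2-SVP in the gas phase. The fourth brings a barrier of 15.8 kcal/mol in electronic energy above the separated molecules at ωB97M-V/def2-TZVP//B3LYP-D3(BJ)/def2-SVP in the gas phase.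

What separates the two ends of the step, with the levels in the same order? The optimised structures carry a reaction energy in electronic energy between the separate, relaxed molecules of the two sides at B3LYP-D3(BJ)/def2-SVP in the gas phase that comes to -64.4 kcal/mol. Next stands a reaction energy in electronic energy between the separate, relaxed molecules of the two sides at B3LYP-D3(BJ)/def2-TZVP//B3LYP-D3(BJ)/def2-SVP in the gas phase that comes to -52.6 kcal/mol. The change of functional brings a reaction energy in electronic energy between the separate, relaxed molecules of the two sides at PBE0-D3(BJ)/def2-SVP//B3LYP-D3(BJ)/def2-SVP in the gas phase that comes to -72.4 kcal/mol. The third level brings a reaction energy in electronic energy between the separate, relaxed molecules of the two sides at M06-2X/6-31G(d)//B3LYP-D3(BJ)/def2-SVP in the gas phase that comes to -67.2 kcal/mol. The fourth brings a reaction energy in electronic energy between the separate, relaxed molecules of the two sides at ωB97M-V/def2-TZVP//B3LYP-D3(BJ)/def2-SVP in the gas phase that comes to -60.9 kcal/mol.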